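`COc1ccc(/[CH:3]=[N+:2](/C)[O-:7])cc1.FC(F)[C:5]#[CH:6]`

Five atoms, C3, N2, O7, C5 and C6, make up the ring at the saddle point in which the bonds change, in the step `COc1ccc(/[CH:3]=[N+:2](/C)[O-:7])cc1.FC(F)[C:5]#[CH:6]>>COc1ccc([C@H:3]2[N:2](C)[O:7][C:5](C(F)F)=[CH:6]2)cc1`. As drawn, from left to right, this step is a 1,3-dipolar cycloaddition of a nitrone to an alkyne.

The structures show what has to happen. On the left, C3 carries a para-methoxyphenyl group and a hydrogen and is double-bonded to N2. N2 bears a methyl group and O7, with a positive formal charge on N2 and a negative one on O7. The partner is a terminal alkyne: C6 carries a hydrogen and C5 carries the difluoromethyl group. Two bonds form, C3-C6 and O7-C5. C3-N2 drops to a single bond, and C6-C5 is drawn triple on the left and double on the right. The product is a five-membered ring free of formal charges, with N2 bonded to O7 and C5 double-bonded to C6.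

The saddle point and the minima on both sides were optimised at B3LYP-D3(BJ)/def2-SVP, and every other level here is a single point on those geometries. How high is the barrier at the geometry's own level? What do the other levels give for the same structures, and by how much do their numbers differ from the first?

The setting, unless another is named: electronic energy, B3LYP-D3(BJ)/def2-SVP, the gas phase, with a barrier measured from the separated molecules. The saddle point of this step lies at a 7.7 kcal/mol barrier in electronic energy above the separated molecules at B3LYP-D3(BJ)/def2-SVP in the gas phase. A single point with another basis set brings a 14.8 kcal/mol barrier in electronic energy above the separated molecules at B3LYP/6-31G(d)//B3LYP-D3(BJ)/def2-SVP in the gas phase. That basis set with the dispersion term included brings a 7.1 kcal/mol barrier in electronic energy above the separated molecules at B3LYP-D3(BJ)/6-31G(d)//B3LYP-D3(BJ)/def2-SVP in the gas phase. Another functional on the original basis set brings a 6.2 kcal/mol barrier in electronic energy above the separated molecules at PBE0-D3(BJ)/def2-SVP//B3LYP-D3(BJ)/def2-SVP in the gas phase.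

Now the reaction energies, taken in the same order of levels. The geometry's own level gives a reaction energy of -46.7 kcal/mol in electronic energy between the separate, relaxed molecules of the two sides at B3LYP-D3(BJ)/def2-SVP in the gas phase. The single point with the other basis set gives a reaction energy of -42.0 kcal/mol in electronic energy between the separate, relaxed molecules of the two sides at B3LYP/6-31G(d)//B3LYP-D3(BJ)/def2-SVP in the gas phase. Including the dispersion term on that basis set, the calculation arrives at a reaction energy of -48.1 kcal/mol in electronic energy between the separate, relaxed molecules of the two sides at B3LYP-D3(BJ)/6-31G(d)//B3LYP-D3(BJ)/def2-SVP in the gas phase. The other functional gives a reaction energy of -54.3 kcal/mol in electronic energy between the separate, relaxed molecules of the two sides at PBE0-D3(BJ)/def2-SVP//B3LYP-D3(BJ)/def2-SVP in the gas phase.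

What remains is the distance of each barrier from the geometry's own value, for this one saddle point, with no ranking of the levels. For the level named first above, from B3LYP-D3(BJ)/def2-SVP to B3LYP/6-31G(d)//B3LYP-D3(BJ)/def2-SVP the barrier, counted from the separated molecules, rises by 7.1 kcal/mol; both barriers are in electronic energy in the gas phase. For the second, from B3LYP-D3(BJ)/def2-SVP to B3LYP-D3(BJ)/6-31G(d)//B3LYP-D3(BJ)/def2-SVP the barrier, counted from the separated molecules, moves by 0.6 kcal/mol: the two values count as about the same; both barriers are in electronic energy in the gas phase. For the third, from B3LYP-D3(BJ)/def2-SVP to PBE0-D3(BJ)/def2-SVP//B3LYP-D3(BJ)/def2-SVP the barrier, counted from the separated molecules, falls by 1.5 kcal/mol; both barriers are in electronic energy in the gas phase.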